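I start with the region in which the bonds change. At the saddle point two of the reacting atoms form a ring of three with the bridging nitrogen. I want to see where that ring comes from, so I read the structures.

The reactant is `N[c:4]1[cH:8][c:9](N)[nH][cH:5]1`. It is a five-membered ring with one nitrogen that carries a hydrogen. C9 and C5 are the two carbons next to that nitrogen. C9 bears an amino group. C4 bears the other amino group. C8 lies between C4 and C9.

The product is `N[C:4]1=[CH:8][C@@:9]2(N)N[C@@H:5]12`. Here C9 and C5 are joined directly. C9-C5 forms. That is the one new bond as drawn. The nitrogen still holds both carbons, so a small ring closes across the old one, and the four carbons make a ring of their own. In the product drawing C4-C8 is a double bond, while C9 and C5 each carry four single bonds. I commit to that reading: one bond across the ring, two fused rings out of one.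

The saddle point and the minima on both sides were optimised at B3LYP-D3(BJ)/def2-SVP. The other levels are single points on those geometries.

Now my questions. How high is the climb to this saddle point? How much does that number move when the level changes? Which way does it move?

I need a convention for the numbers: energies are given in electronic energy at B3LYP-D3(BJ)/def2-SVP in the gas phase, unless something else is named, and a barrier is counted from the minimum at the reactant end of the path.

Shifts come before absolute values. The calculation gives the move to the next level as follows: in electronic energy in the gas phase, the change from B3LYP-D3(BJ)/def2-SVP to M06-2X/def2-TZVP//B3LYP-D3(BJ)/def2-SVP lowers the barrier, counted from the minimum at the reactant end of the path, by 2.0 kcal/mol.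

Then I take the remaining level, where the calculation finds that in electronic energy in the gas phase, the change from B3LYP-D3(BJ)/def2-SVP to ωB97M-V/def2-TZVP//B3LYP-D3(BJ)/def2-SVP lowers the barrier, counted from the minimum at the reactant end of the path, by 2.8 kcal/mol.

Now the barriers themselves, in the same order of levels. According to the calculation, the barrier in electronic energy above the minimum at the reactant end of the path in the gas phase, always with the saddle point and the minima on both sides as optimised at B3LYP-D3(BJ)/def2-SVP, comes to 83.7 kcal/mol at B3LYP-D3(BJ)/def2-SVP, 81.8 kcal/mol at M06-2X/def2-TZVP and 81.0 kcal/mol at ωB97M-V/def2-TZVP.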